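`C1O[CH2:9]C[C-:7]=[O+:5]1`

What must a hydrogen on C9 and the carbon C7 do so that the six-membered ring of `[C-]1=[O+]COCC1` becomes the bicyclic `C1O[C@H]2C[C@H]2O1`? Read the labelled drawing, `C1O[CH2:9]C[C-:7]=[O+:5]1>>C1O[C@H:9]2C[C@H:7]2[O:5]1`. In the reactant C7 bears a formal negative charge and is drawn with a double bond to O5, which bears the formal positive charge. One methylene group stands between C7 and C9, and C9 carries H9 and a ring oxygen. In the product both formal charges are gone, C7 holds the former H9, and C7 is bonded to C9, so a cyclopropane ring is fused onto a five-membered ring with two oxygens. The ledger is short. C9-H9 breaks. C7-H9 forms. C9-C7 forms. The three reacting atoms C9, H9 and C7 make up a ring of three atoms at the saddle point.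

What has to be known before any number is trusted? Whose numbers they are.

The saddle point and the energies at B97-D3/def2-mSVP are those of the data set of Grambow, Pattanaik and Green: electronic energies with zero-point energy in the gas phase, each side as the set optimised it. The set checked that the motion of the imaginary mode fits the bonds that change and reports no path followed down from the saddle point. Bond orders (Wiberg, IAO basis) and IAO charges are ours, at B3LYP-D3(BJ)/def2-SVP on the set's geometries, as is any energy named at that level. The set lists the step the other way round, so the barrier at the set's level is counted from the set's energies of the saddle point and of the side told here as the reactant.

How far apart are the three atoms at the saddle point? The optimised structure has C9-H9 at 1.33 Å and C7-H9 at 1.43 Å and C9-C7 at 1.97 Å at the transition state. What are these lengths to be held against? The reference values are C9-H9 at 1.10 Å in the reactant, then C7-H9 at 1.09 Å in the product and C9-C7 at 1.50 Å.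

Lengths of unlike bonds are awkward to set side by side. How does each bond stand in bond order? On the hydrogen's old bond, C9-H9 stands at 48% of its change in bond order at the transition state. On the two new bonds, C7-H9 stands at 44% of its change in bond order, and C9-C7 stands at 39% of its change in bond order. Averaged, the three forming and breaking bonds have made 44% of their change in bond order on average. Which side does the saddle point look like? By this count the transition state is central.

Does H9 carry charge between the carbons? The calculation finds H9 with a charge of 0.15 e in the reactant and H9 with a charge of 0.14 e at the transition state.

Is the motion at the saddle point that of a hydrogen? The vibrational analysis shows a single imaginary frequency of 1134i cm-1.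

How high is the climb? The energies yield a barrier above the reactant that comes to 25.5 kcal/mol. How do the two sides compare? The step has a reaction energy that comes to -26.4 kcal/mol. What does the way back cost? The bicyclic product faces a 52.0 kcal/mol reverse barrier above the product.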